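`c1(cccc(c1)C(Nc1cc(ccc1)[O:6][C@H:1]1[CH2:7][CH2:4][CH2:8][N:3]([C:9](=[O:5])c2cccnc2)[CH2:2]1)=O)C(F)(F)F`

The part that moves is the saturated ring C1-C2-N3-C8-C4-C7, shown here in the whole molecule: `c1(cccc(c1)C(Nc1cc(ccc1)[O:6][C@H:1]1[CH2:7][CH2:4][CH2:8][N:3]([C:9](=[O:5])c2cccnc2)[CH2:2]1)=O)C(F)(F)F`. N3 carries the carbonyl carbon C9, which holds O5 and a pyridine ring. C1 carries the ether oxygen O6, which leads to a benzene ring, then through a second amide to a benzene ring bearing a trifluoromethyl group. The step is a piperidine ring moving out of its chair. The chair is the one in which O6 on C1 is equatorial. The neural network potential OrbMol v2 produced the energies and coordinates.

The forecaster fixed on N3: carrying the amide carbonyl, it was judged almost planar rather than pyramidal, and that point weighed heaviest. A flattened nitrogen seemed to tolerate torsion well and had no axial hydrogen or lone pair to get in the way, which made the ring look somewhat easier to twist than plain cyclohexane, even with the partial double bond between N3 and C9 holding C2 and C8 in the amide plane. The forecaster therefore started from the all-carbon ring and shaved both its barrier and its twist form down a little. Most of the barrier was assigned to eclipsing along the C1-C7-C4-C8 side, which had to pass through something like a half-chair, with the amide side adding less. O6 on C1 was expected to start comfortable and to settle pseudo-equatorial or isoclinal in the twist form at little cost, spared the harsh strain felt next to an amide by sitting beta to N3. A small electrostatic gain from the carbon-oxygen bond turning relative to O5 seemed possible. The aryl and pyridyl groups were taken to follow passively, with perhaps some dispersion contact helping the folded end form in the gas phase.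

Now the calculation. The potential was built to copy ωB97M-V/def2-TZVPD. The two minima are a chair and a boat-like form. The scale is gas-phase electronic energy, from the first minimum. The path climbs to a saddle point 8.7 kcal/mol above the start. The path was traced from one initial conformer. The end lies 5.6 kcal/mol above the start. The boat-like form faces a barrier of 3.1 kcal/mol for the way back.

A few readings track the path, ring first, then nitrogen, then amide. The total pucker of the ring moves from 0.59 Å through 0.60 Å at the top of the barrier to 0.77 Å. The sum of the three bond angles at N3 reads 357° at the top of the barrier, against about 355° in the chair and about 355° in the boat-like form. The tilt about N3-C9, counted from flat, measures about 20° at the top of the barrier. This is the first leg of a ring inversion; the way on to the other chair was not computed.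

Now the verdicts on the forecast. The guess for the barrier, 9.5 kcal/mol, turned out 0.8 kcal/mol too high. On the end minus the start the forecaster named 4.5 kcal/mol, which is 1.1 kcal/mol too low.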